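`C/[CH:2]=[C:5](/N)N[C:6](=O)[OH:8]`

A methyl group and one hydrogen sit on C2, C5 carries two nitrogens, and one of those nitrogens links C5 to the carbonyl carbon C6, which also holds the hydroxyl oxygen O8: `C/[CH:2]=[C:5](/N)N[C:6](=O)[OH:8]>>C[C@@H:2]([OH:8])[C@:5]1(N)N[C:6]1=O`.

The bonds that change in this step: a carbon-carbon bond forms, a carbon-oxygen bond forms, a carbon-oxygen bond breaks and a carbon-carbon double bond becomes a single bond; the members of its class, steps that start from one molecule, drawn from a public data set and recomputed here, share this pattern. In the steps of one class the same bonds change and the same ones share an atom; the members have at most 10 non-hydrogen atoms.

What is the starting molecule? It is an open chain with one carbon-carbon double bond, C5-C2. That bond has the methyl-bearing carbon at one end and, at the other, a carbon with a free amino group and the nitrogen of a carbamic acid group. C6 and O8 belong to that acid group.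

Which atoms exchange partners? O8 starts on C6 and ends on C2: C6-O8 breaks and C2-O8 forms. C6-C5 forms as well, and C5-C2 drops to a single bond. At the saddle point the reacting atoms C2, C5, C6 and O8 form a ring of four atoms.

What is new in the product? C5 and C6 were already joined through the nitrogen, so the new bond closes a three-membered ring of C5, C6 and that nitrogen. C6 keeps its carbonyl oxygen in the ring, C5 bears the amino group and the side chain, and C2 now bears a hydroxyl group. C2 and C5 are both drawn as stereocentres.

In this class one molecule passes through the saddle point; its barriers here are measured from the minimum at the reactant end of the path, at B3LYP-D3(BJ)/def2-SVP, gas phase, on that level's own geometries and harmonic frequencies. To the electronic barrier is added the change in zero-point energy, the energy that a molecule's vibrations keep even at absolute zero. A correction of -2.4 kcal/mol leads from this step's barrier of 97.2 kcal/mol in electronic energy to 94.8 kcal/mol with zero-point energy. -2.5 kcal/mol is the median correction over 120 of the class's steps, and -3.4 kcal/mol to -1.7 kcal/mol holds four in five of them; the step told here lies inside that range. An estimate for a further step of the class: its electronic barrier with 2.5 kcal/mol taken off, give or take 0.9 kcal/mol; at least four counted steps in five bear that out. Checked on this step itself: 94.7 kcal/mol from the rule, 94.8 kcal/mol from the calculation, a distance of 0.1 kcal/mol, inside the margin.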